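Notes on this step. The forecaster saw only the structures, the bonds that change, the level and the medium, and it saw no number of the calculation. The reaction as drawn: `N(c1nc(ncc1F)Nc1cc(-n2c[c:8]([Cl:4])cn2)ccc1)C[C@H]1CN(C)CCC1.C[S-:1]>>C1C[C@@H](CNc2c(cnc(n2)Nc2cccc(c2)-n2c[c:8]([S:1]C)cn2)F)CN(C)C1.[Cl-:4]`. In kind, the step is an attack of an anion at an aromatic carbon that carries a halogen. In the substrate C8 bears Cl4, and the methanethiolate brings S1 with its methyl group. C8-S1 forms and C8-Cl4 breaks, so the product has S1 on C8 and chloride is left as the anion. The rest of the substrate, with its aryl ring, its fluorine-bearing pyrimidine and its two amine N-H bonds, is the same on both sides.

The forecaster reasoned that no group near C8 could stabilise negative charge at that carbon. It argued that the ring nitrogen donates into C8 and that this carbon should be the most electron-rich site of the ring. The forecaster judged that the aryl group and the remote fluoropyrimidine would withdraw some electron density, but that the help at C8 would be modest. The forecaster thought that the thiolate would be a mediocre nucleophile for an unactivated ring carbon. The forecaster expected the anion to bind strongly to the two amine hydrogens, and it reasoned that this binding would be partly given up when the thiolate moved to C8. It concluded that these effects together should push the barrier up. The forecaster expected a fairly late and tight transition state because the ring looked poorly activated. It reasoned that both bonds should be stretched relative to their normal values, and that C8-S1 should stay longer than in the product.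

Now the calculation. A neural network potential named OrbMol v2 gave both geometries and energies. Gas-phase electronic energy is meant, counted from the partners' complex. For the whole step the calculation gives a -53.1 kcal/mol reaction energy between the two end minima, where the products stay together as one complex. How high is the saddle point? Attack at C8 has a barrier that comes to 18.5 kcal/mol. The blind forecast of 36.0 kcal/mol for the barrier proved 17.5 kcal/mol too high. A single arrangement and conformer of the partners was followed, and a lower one is not ruled out.

Next, the two bonds. Charges and Wiberg bond orders were taken from GFN2-xTB. The saddle point has C8-S1 with a bond order of 0.39 at the transition state and C8-Cl4 with a bond order of 0.85. For the bond to chlorine, the optimised structures have C8-Cl4 measuring 1.71 Å at the reactant end and C8-Cl4 at 1.82 Å in the transition structure. The guess of 2.25 Å for C8-Cl4 proved 0.43 Å too long. For the bond to sulfur, the same structures have C8-S1 measuring 1.75 Å at the path's end and C8-S1 at 2.28 Å at the saddle. The guess of 2.15 Å for C8-S1 was 0.13 Å too short. By both the bond orders and the lengths, the transition state lies earlier than the forecaster expected. The potential was trained to match ωB97M-V with def2-TZVPD. One shift fitted to DFT on similar steps lowered the energy of the saddle point by three tenths of a kcal/mol.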